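`CC(=O)/[CH:6]=[N+:3](/C)[O-:5].FC(F)(F)[C:9]#[CH:2]`

Student: When this nitrone adds to the trifluoromethyl alkyne, what happens to the two new bonds along the way, and how high is the hill?

Tutor: Begin with the bonds. C6-C9 forms and O5-C2 forms; these are the two new bonds. The reaction as drawn is `CC(=O)/[CH:6]=[N+:3](/C)[O-:5].FC(F)(F)[C:9]#[CH:2]>>CC(=O)[C@@H:6]1[N:3](C)[O:5][CH:2]=[C:9]1C(F)(F)F`. The nitrone is `CC(=O)/[CH:6]=[N+:3](/C)[O-:5]`. In it C6 carries the acetyl group and is double-bonded to N3, and N3 carries a methyl group, a formal positive charge and the negatively charged O5. The alkyne is `FC(F)(F)[C:9]#[CH:2]`. Its C9 holds the trifluoromethyl group, and C2 is the end with the hydrogen. In the product, `CC(=O)[C@@H:6]1[N:3](C)[O:5][CH:2]=[C:9]1C(F)(F)F`, the atoms C6, N3, O5, C2 and C9 make up a five-membered ring. C6-N3 drops to a single bond there. The triple bond of the alkyne is drawn as a double bond in the ring. The trifluoromethyl group ends up next to the carbon that bears the acetyl group, and the oxygen is joined to the carbon with the hydrogen.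

That leaves three questions which the drawing alone cannot settle. Where on the path does the transition state lie? Do the two new bonds change one after the other or not? And how high is the barrier?

Two conventions are needed for what comes next. On the bonding side, the charges are IAO charges and the bond orders are of Wiberg's kind, in the IAO basis. On the energy side, barriers are counted from the complex of the two partners; unless something else is named they are given in electronic energy, in the gas phase, at B3LYP-D3(BJ)/def2-SVP.

Now walk the path from the reactant end. Look at the two gaps that have to close, the one between the carbon atoms and the one between oxygen and carbon. In the calculation, at 2% of the stretch of the path in which the bonds change the electronic energy at B3LYP-D3(BJ)/def2-SVP in the gas phase is 6.0 kcal/mol above the complex of the two partners, with C6-C9 at 2.72 Å (bond order 0.05), O5-C2 at 2.42 Å (0.08).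

Keep your eye on the same two distances and their bond orders, and move on to the top of the hill. According to the computed path, the transition state lies at 40% of the stretch of the path in which the bonds change. There the reacting atoms form a ring of five atoms. The hill itself comes out as a 12.8 kcal/mol barrier in electronic energy above the complex of the two partners at B3LYP-D3(BJ)/def2-SVP in the gas phase. A second level on the same geometry gives a 14.7 kcal/mol barrier in electronic energy above the complex of the two partners at ωB97M-V/def2-TZVP//B3LYP-D3(BJ)/def2-SVP in the gas phase.

Next, look beyond the top, again at both new contacts and at the energy. On this side of the hill, at 51% of the stretch of the path in which the bonds change the electronic energy at B3LYP-D3(BJ)/def2-SVP in the gas phase is 11.0 kcal/mol above the complex of the two partners, with C6-C9 at 2.13 Å (bond order 0.43), O5-C2 at 1.90 Å (0.51).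

Compare the two pairs of lengths and bond orders for yourself; they tell you what each contact has done between the two places. Your remaining question was about the order of the two bonds. The calculation finds that along the path O5-C2 and C6-C9 change together.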